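Start with the groups at the reacting atoms in `C=[C:5](C)[CH2:7]C.N[NH2:9]>>C[CH3:7].C=[C:5](C)[NH:9]N`: C5 bears a methyl group and a double bond to a terminal methylene, C7 next to it is a methylene carrying a methyl group, and N9 bears H9, another hydrogen and an amino group. In this step a carbon-hydrogen bond forms, a carbon-nitrogen bond forms, a carbon-carbon bond breaks and a hydrogen-nitrogen bond breaks; the steps of its class, steps that start from two molecules, taken from a public data set and computed anew, all share this pattern of bonds between the same elements. For the class it counts which bonds change and which of them share an atom, nothing else in the molecules; no member has more than 10 non-hydrogen atoms.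

The partners are a branched alkene of five carbons, `C=[C:5](C)[CH2:7]C`, and hydrazine, `N[NH2:9]`, two nitrogens joined by a single bond with two hydrogens on each. C5 is the alkene carbon at the branch point and has no hydrogen of its own, and C7 with its methyl group makes up the ethyl group on C5. On the alkene side, C7-C5 breaks, which detaches that ethyl group from C5. On the hydrazine side, N9-H9 breaks. C7-H9 forms in the same step, and C5-N9 forms as well. At the saddle point C7, H9, N9 and C5 make up a ring of four atoms. One product is ethane, `C[CH3:7]`, where C7 now bears three hydrogens, the former H9 among them, and its methyl group. The other is `C=[C:5](C)[NH:9]N`, where the new C5-N9 bond leaves N9 bearing C5, one hydrogen and the amino group.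

The geometries come from B3LYP-D3(BJ)/def2-SVP; the barriers, electronic energies in the gas phase, count from the separated molecules. This step's barrier reads 74.1 kcal/mol at B3LYP-D3(BJ)/def2-SVP and 82.8 kcal/mol at ωB97M-V/def2-TZVP, a move by +8.7 kcal/mol. Eight of ten of the 90 steps of its class computed alike show a move between +3.6 kcal/mol and +8.7 kcal/mol, with a median of +7.3 kcal/mol: this step lies at the upper edge of that span. Take the barrier at B3LYP-D3(BJ)/def2-SVP of a next step computed alike and add the median of its class; the barrier at ωB97M-V/def2-TZVP should lie within 3.7 kcal/mol of that: it held in eight of ten or more of these steps. For this step the sum of 74.1 kcal/mol and the median is 81.4 kcal/mol; the barrier at ωB97M-V/def2-TZVP is 82.8 kcal/mol, 1.4 kcal/mol away, within the allowance; without the median the distance is 8.7 kcal/mol. This step is itself among the 90 steps counted.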